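The bonds to be made and broken are read from `C[C@@H:6]1[C:3](=O)[CH:1]=[C:4]1c1ccoc1>>C/[CH:6]=[C:4](\c1ccoc1)[CH:1]=[C:3]=O`: C3-C6 breaks, and no pair of atoms that stands apart on the left is bonded on the right. The step drawn here, read from left to right, is an electrocyclic ring opening of a cyclobutenone to a vinylketene. The reactant is a cyclobutenone, its four-membered ring built from C1, C3, C4 and C6. C3 is the carbonyl carbon of the ring, bonded to C1 and C6. C1 carries one hydrogen and is joined to C4 by a double bond. C4 carries a furan ring, attached through a furan carbon that is not bonded to the furan oxygen. C6 carries a methyl group and one hydrogen, and it is the one stereocentre of the reactant, drawn with a defined configuration. The product is an open-chain vinylketene, whose only ring is the furan. C3-C1 rises to a double bond. C3 now bears two double bonds, one to C1 and one to oxygen, and these form the ketene unit. C1-C4 drops to a single bond, and C4-C6 rises to a double bond. The product as drawn has no stereocentre. Across C4-C6, the methyl group on C6 and the furan ring on C4 stand on the same side, with the methyl group and C1 on opposite sides. The comparison is of electronic energies in the gas phase; one set of geometries, optimised at B3LYP-D3(BJ)/def2-SVP, serves both levels; by reaction energy is meant the difference between the reactant and the product, each at its lowest located minimum. The reaction energy of this step is 0.6 kcal/mol at M06-2X/def2-TZVP, 2.8 kcal/mol at ωB97M-V/def2-TZVP; the shift is +2.2 kcal/mol. Over 919 counted steps of this class, the shift has a median of +2.5 kcal/mol, eight of ten from +2.0 kcal/mol to +3.1 kcal/mol; this step, one of those counted, lies inside that span. Given a further step of the class, the reaction energy at ωB97M-V/def2-TZVP is estimated as the one at M06-2X/def2-TZVP plus 2.5 kcal/mol, with a margin of 0.6 kcal/mol, that span's farthest reach from its median; the margin tells how well the one level can stand in for the other in this class, not how accurate either is. Worked on this step, 0.6 kcal/mol plus 2.5 kcal/mol makes 3.1 kcal/mol; the calculation at ωB97M-V/def2-TZVP has 2.8 kcal/mol, a gap of 0.3 kcal/mol, inside the margin.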